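The question: which bonds change in the step `COC(=O)[c:3]1c(=O)o[cH:5][cH:8][cH:6]1.c1csc([CH:2]=[CH2:4])n1>>COC(=O)[C@@:3]12C(=O)O[C@@H:5]([CH:8]=[CH:6]1)[CH2:4][C@H:2]2c1nccs1`, and how high is the barrier at its saddle point?

Two bonds have to be made, C3-C2 and C5-C4, and none has to be broken. The other four changes are changes of order: C3-C6 drops to a single bond, C8-C5 drops to a single bond, C2-C4 drops to a single bond, and C6-C8 rises to a double bond. This is the bookkeeping of a cycloaddition of a diene to an alkene.

The pyranone ring has six atoms, five carbons and one oxygen. C3 bears the methyl ester group and stands next to the lactone carbonyl carbon. C5 carries one hydrogen and is bonded to the ring oxygen. C6 and C8 lie between them, each with one hydrogen, and the drawn double bonds C3-C6 and C8-C5 make up the diene, whose ends are C3 and C5. The alkene belongs to the vinylthiazole: C2 carries the thiazole ring, at the ring carbon between sulfur and nitrogen, and C4 is the methylene end.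

The product as drawn links C3 to C2 and C5 to C4. The ester-bearing end of the diene thus meets the thiazole-bearing end of the alkene, and the oxygen-bearing end meets the methylene end. C3 and C5 become bridgeheads joined by three bridges of two atoms each: the lactone carbonyl carbon with the ring oxygen, C6 with C8, and C2 with C4. The lactone group stays in place as one of these bridges, and C3 ends up with four carbon neighbours.

Each number in a solvent rests on single points at the gas-phase geometries, in electronic energy at B3LYP-D3(BJ)/def2-SVP, and is set against the gas phase; the barrier is counted from the complex of the two partners; up to 0.5 kcal/mol counts as about the same. For this cycloaddition the calculation finds a barrier of 19.2 kcal/mol in the gas phase. In acetonitrile the conductor-like model lowers the barrier by 1.5 kcal/mol and SMD lowers it by 2.0 kcal/mol. In toluene the conductor-like model lowers the barrier by 0.8 kcal/mol and SMD lowers it by 1.0 kcal/mol. Acetonitrile leaves the barrier 0.7 kcal/mol below where toluene leaves it, both in the conductor-like model. The charges are IAO charges. The labelled atoms are C3, C6, C8 and C5 of the pyranone ring and C2 and C4 of the vinyl group, and at them C3-C2 and C5-C4 form, C3-C6, C8-C5 and C2-C4 drop to single bonds, and C6-C8 rises to a double bond. At the transition state the labelled atoms bear about as much charge, signs aside, as at the reactant end of the path. Take 100 steps computed alike whose labelled atoms bear about as much charge, signs aside, at the transition state: acetonitrile in the conductor-like model lowers the barrier in 46 of them, leaves it about the same in 36 and raises it in 18; this step is among the 46 with the lower barrier; in SMD acetonitrile lowers this step's barrier.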